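On the left of `CC(C)C[S@H+:2][SiH2-:4]>>CC(C)C[S:2][SiH3:4]`, S2 carries an isobutyl group through its methylene carbon, and it also carries H2 and Si4. Si4 carries two hydrogens of its own. S2 is drawn with a formal positive charge and a defined configuration, and Si4 with a formal negative charge.

As drawn, from left to right, this step is a shift of a hydrogen from sulfur to silicon in the Lewis adduct of a silylene with a single thiol molecule, the second half of the insertion into the S-H bond, computed in the gas phase.

Which bonds change between the named atoms? The S2-H2 bond breaks and the Si4-H2 bond forms, and H2 passes from S2 to Si4.

What does the product look like at these atoms? It is a neutral silyl sulfide. S2 has two neighbours, the methylene carbon and Si4, and bears no formal charge. Si4 bears three hydrogens, the former H2 among them, and no formal charge.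

The zero of every barrier is the reactant at its lowest located minimum; the structures are the gas-phase ones throughout, and a solvent model is laid on them in single-point calculations; one level serves throughout, B3LYP-D3(BJ)/def2-SVP, and the energies are electronic.

This step's barrier stands at 15.1 kcal/mol in the gas phase and at 17.8 kcal/mol in a conductor-like polarizable continuum model of toluene, and the shift is +2.7 kcal/mol.

Looking at all 141 counted steps of this class, this change of medium moves the barrier by +2.0 kcal/mol in the median; +1.5 kcal/mol to +2.4 kcal/mol covers eight of ten steps; this step, itself counted, lies above that span.

For a further step that belongs to this class, add 2.0 kcal/mol to the value in the gas phase, and the result estimates that step's barrier in the conductor-like model of toluene; the margin on that is 0.5 kcal/mol (so far does the span reach from its median); the margin takes up the spread of the shift: how near a continuum model comes to a real solvent is another matter.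

With this step's own numbers the rule reads 15.1 kcal/mol plus 2.0 kcal/mol, or 17.1 kcal/mol, and the calculation in the conductor-like model of toluene has 17.8 kcal/mol, so that 0.7 kcal/mol lies between the two, outside the margin; had nothing been added, 2.7 kcal/mol would lie between the two.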